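This case opens with the frontier orbitals of the two reactants, and partner A is `[S-:4][N+:5]#[C:7]c1ccccc1`, which bears S4, N5 and C7, and partner B is `[CH2:2]=[CH:6]B(OC)OC`, which bears C2 and C6. Partner A has the HOMO of partner A at -5.7 eV at B3LYP-D3(BJ)/def2-SVP and the LUMO of partner A at -1.9 eV at B3LYP-D3(BJ)/def2-SVP. Partner B has the HOMO of partner B at -7.3 eV at B3LYP-D3(BJ)/def2-SVP and the LUMO of partner B at -0.7 eV at B3LYP-D3(BJ)/def2-SVP.

The step as drawn runs `c1ccc([C:7]#[N+:5][S-:4])cc1.COB(OC)[CH:6]=[CH2:2]>>COB(OC)[C@@H:6]1[S:4][N:5]=[C:7](c2ccccc2)[CH2:2]1`. The step drawn here, read from left to right, is a 1,3-dipolar cycloaddition of a nitrile sulfide to an alkene. Two bonds form, C7-C2 and S4-C6. The product ring has five members. C7-N5 is drawn triple on the left and double on the right, and C2-C6 drops to a single bond. C7 carries the phenyl ring, C6 carries the boron atom with its two methoxy groups, and C2 is the methylene end of the alkene. S4 is the terminal atom of partner A, bonded to N5. Four questions are open. How far has each bond come at the transition state, which partner gives electrons, what does the change of shape cost, and how high is the barrier?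

The saddle point, with a single imaginary frequency of 296i cm-1, has lengths of 2.26 Å for C7-C2 and 2.85 Å for S4-C6 at the transition state. The product has C7-C2 at 1.52 Å at the product end of the path and S4-C6 at 1.89 Å. For the electronic picture, the charges are IAO charges and the bond orders are of Wiberg's kind, in the IAO basis, at B3LYP-D3(BJ)/def2-SVP. In these terms, C7-C2 stands at 27% of its change in bond order at the transition state, and S4-C6 stands at 19% of its change in bond order. The two drawn multiple bonds show a C7-N5 bond order of 2.13 and a C2-C6 bond order of 1.66. This is an early transition state. Along the path the bonds change in one stage.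

Which way does charge move between the partners? In the calculation, partner A has given up 0.07 e of charge at the transition state, and partner B has taken up 0.07 e of charge at the transition state. On the orbital side, the gap from the HOMO of partner B to the LUMO of partner A at B3LYP-D3(BJ)/def2-SVP, 5.3 eV, is larger than the gap from the HOMO of partner A to the LUMO of partner B at B3LYP-D3(BJ)/def2-SVP, 5.0 eV.

What does it cost to bend each partner into shape? For the energies, the setting, unless another is named: electronic energy, ωB97M-V/def2-TZVP//B3LYP-D3(BJ)/def2-SVP, the gas phase, with a barrier measured from the separated molecules. Partner A requires 12.4 kcal/mol of electronic energy to distort partner A into its transition-state shape at B3LYP-D3(BJ)/def2-SVP in the gas phase. Partner B requires 2.8 kcal/mol of electronic energy to distort partner B into its transition-state shape at B3LYP-D3(BJ)/def2-SVP in the gas phase. The two partners in these shapes then meet with an electronic interaction energy of -16.5 kcal/mol between the two distorted partners at the transition state at B3LYP-D3(BJ)/def2-SVP in the gas phase.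

How high is the barrier? The calculation arrives at a barrier that comes to 3.3 kcal/mol above the separated molecules, in electronic energy at ωB97M-V/def2-TZVP//B3LYP-D3(BJ)/def2-SVP in the gas phase. And where does the step end? The path closes with a -52.5 kcal/mol reaction energy between the separate, relaxed molecules of the two sides, in electronic energy at ωB97M-V/def2-TZVP//B3LYP-D3(BJ)/def2-SVP in the gas phase.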